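Two molecules stand on the left of `CCC[CH2:1][OH:6].COC(=O)C[N:4]=[CH2:8]>>CCC[CH:1]=[O:6].COC(=O)C[NH:4][CH3:8]`. In the alcohol, C1 carries a propyl chain, the hydrogen H1 and the oxygen O6, and O6 carries H6. In the imine, C8 is a methylene end, double-bonded to N4, and N4 carries a methylene group joined to the ester group.

Which bonds must change? H1 passes from C1 to C8 and H6 passes from O6 to N4. So H1-C1 and O6-H6 break, while H1-C8 and H6-N4 form. In the drawn products, C1-O6 rises to a double bond and C8-N4 drops to a single bond.

The step drawn here, read from left to right, is an uncatalysed transfer of two hydrogens from an alcohol to an imine.

The saddle point and the minima on both sides were optimised at B3LYP-D3(BJ)/def2-SVP. Every other level here is a single point on those geometries. How high is the barrier at each level, what reaction energy does each level give, and how large is the shift from one level to the next?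

Start with the barrier. For the energies that come, unless the sentence names something else, read every energy as electronic energy at B3LYP-D3(BJ)/def2-SVP in the gas phase and every barrier as measured from the separated molecules. On the geometry's own level, the calculation arrives at a 14.5 kcal/mol barrier at B3LYP-D3(BJ)/def2-SVP in the gas phase, in electronic energy, above the separated molecules. The first single point on these structures brings a 21.1 kcal/mol barrier at B3LYP-D3(BJ)/def2-TZVP//B3LYP-D3(BJ)/def2-SVP in the gas phase, in electronic energy, above the separated molecules. The second single point brings an 18.6 kcal/mol barrier at PBE0-D3(BJ)/def2-TZVP//B3LYP-D3(BJ)/def2-SVP in the gas phase, in electronic energy, above the separated molecules.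

What separates the two sides of the reaction? At the geometry's own level, the calculation has a -14.2 kcal/mol reaction energy at B3LYP-D3(BJ)/def2-SVP in the gas phase, in electronic energy, between the separate, relaxed molecules of the two sides. The first single point gives a -12.4 kcal/mol reaction energy at B3LYP-D3(BJ)/def2-TZVP//B3LYP-D3(BJ)/def2-SVP in the gas phase, in electronic energy, between the separate, relaxed molecules of the two sides. The second gives a -13.0 kcal/mol reaction energy at PBE0-D3(BJ)/def2-TZVP//B3LYP-D3(BJ)/def2-SVP in the gas phase, in electronic energy, between the separate, relaxed molecules of the two sides.

How large are the shifts in the barrier, measured against the geometry's own level? Going from B3LYP-D3(BJ)/def2-SVP to B3LYP-D3(BJ)/def2-TZVP//B3LYP-D3(BJ)/def2-SVP, in electronic energy in the gas phase, raises the barrier, counted from the separated molecules, by 6.6 kcal/mol. Going from B3LYP-D3(BJ)/def2-SVP to PBE0-D3(BJ)/def2-TZVP//B3LYP-D3(BJ)/def2-SVP, in electronic energy in the gas phase, raises the barrier, counted from the separated molecules, by 4.1 kcal/mol.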